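Notes to self, starting from the drawing: `O=c1o[cH:2][c:1](Cl)[cH:9][cH:8]1.COC(=O)[C:3]#[C:7]C(F)(F)F>>COC(=O)[C:3]1=[C:7](C(F)(F)F)[C@@H:8]2C(=O)O[C@H:2]1[C:1](Cl)=[CH:9]2`. `O=c1[cH:8][cH:9][c:1](Cl)[cH:2]o1` is a six-membered ring holding one oxygen and a carbonyl group. C2 sits next to the ring oxygen, C8 sits next to the carbonyl carbon, and the chlorine stands on C1, the neighbour of C2. In `COC(=O)[C:3]#[C:7]C(F)(F)F` the ester group sits on C3 and the trifluoromethyl group sits on C7. Two bonds form, C2-C3 and C8-C7, and the ring oxygen and carbonyl stay on as a bridge between C2 and C8. C9-C1 rises to a double bond, C1-C2 and C8-C9 drop to a single bond, and C7-C3 is drawn as a double bond in the product. As drawn, from left to right, this step is a Diels-Alder reaction of a 2-pyrone with an alkyne.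

The forecaster reasoned that the ester and trifluoromethyl groups should make the alkyne electron-poor and well matched to the ring. That pairing should bring the barrier down from that of an unactivated alkyne. The forecaster expected the ring's lost conjugation with its carbonyl to work against the pairing. The forecaster thought that two new sigma bonds should still release energy, and it reasoned that the lost ring stabilisation and the bridge should trim that release.

For the energies from here on, energies are given in electronic energy at ωB97M-V/def2-TZVP//B3LYP-D3(BJ)/def2-SVP in the gas phase, unless something else is named, and a barrier is counted from the separated molecules. The bare starting figure is a 15.7 kcal/mol barrier in electronic energy above the separated molecules at ωB97M-V/def2-TZVP//B3LYP-D3(BJ)/def2-SVP in the gas phase. As for the barrier, the blind forecast of 23.0 kcal/mol for the barrier in electronic energy above the separated molecules at ωB97M-V/def2-TZVP//B3LYP-D3(BJ)/def2-SVP in the gas phase came out 7.3 kcal/mol too high.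

Zero-point energy is the vibrational energy that a molecule keeps even in its lowest vibrational state. Including it gives a 16.3 kcal/mol barrier in electronic energy with zero-point energy above the separated molecules at ωB97M-V/def2-TZVP//B3LYP-D3(BJ)/def2-SVP in the gas phase. Next on the ladder stands a 16.0 kcal/mol barrier in enthalpy above the separated molecules at ωB97M-V/def2-TZVP//B3LYP-D3(BJ)/def2-SVP in the gas phase. Free energy then enters as a 31.0 kcal/mol barrier in free energy (harmonic, 1 atm) above the separated molecules at ωB97M-V/def2-TZVP//B3LYP-D3(BJ)/def2-SVP in the gas phase. The Grimme treatment of the low modes brings a 31.4 kcal/mol barrier in free energy (low modes after Grimme, 1 atm) above the separated molecules at ωB97M-V/def2-TZVP//B3LYP-D3(BJ)/def2-SVP in the gas phase. A change of standard state gives a 29.1 kcal/mol barrier in free energy (harmonic, 1 M) above the separated molecules at ωB97M-V/def2-TZVP//B3LYP-D3(BJ)/def2-SVP in the gas phase. With both applied, the calculation has a 29.5 kcal/mol barrier in free energy (low modes after Grimme, 1 M) above the separated molecules at ωB97M-V/def2-TZVP//B3LYP-D3(BJ)/def2-SVP in the gas phase.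

Every barrier so far starts from the separated molecules. The other possible start is the complex at the reactant end of the path. From that complex the saddle point sits at a 21.4 kcal/mol barrier in electronic energy above the complex of the two partners at ωB97M-V/def2-TZVP//B3LYP-D3(BJ)/def2-SVP in the gas phase. The same start yields a 22.8 kcal/mol barrier in free energy (low modes after Grimme, 1 atm) above the complex of the two partners at ωB97M-V/def2-TZVP//B3LYP-D3(BJ)/def2-SVP in the gas phase. Counted from the complex of the two partners the barrier in electronic energy at B3LYP-D3(BJ)/def2-SVP in the gas phase is 9.0 kcal/mol higher than counted from the separated molecules. One caution: in a basis of this size each partner borrows the other's basis functions once the two are close, which lowers the complex and the transition state by a few kcal/mol against the separated molecules (basis-set superposition).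

Now to where the step leads. The path ends with a reaction energy in electronic energy between the minima at the two ends of the path at ωB97M-V/def2-TZVP//B3LYP-D3(BJ)/def2-SVP in the gas phase that comes to -43.0 kcal/mol. The geometry level has a reaction energy in electronic energy between the minima at the two ends of the path at B3LYP-D3(BJ)/def2-SVP in the gas phase that comes to -38.2 kcal/mol. The separate molecules show a reaction energy in electronic energy between the separate, relaxed molecules of the two sides at ωB97M-V/def2-TZVP//B3LYP-D3(BJ)/def2-SVP in the gas phase that comes to -49.6 kcal/mol. The blind forecast of -21.0 kcal/mol for the reaction energy in electronic energy between the separate, relaxed molecules of the two sides at ωB97M-V/def2-TZVP//B3LYP-D3(BJ)/def2-SVP in the gas phase came out 28.6 kcal/mol too high.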